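Follow the reaction `COc1ccc([N:2]=[N+:8]=[N-:6])cc1.CO[C:5]#[CH:4]>>COc1ccc(-[n:2]2[n:8][n:6][cH:4][c:5]2OC)cc1` along its path, from the reactant end to the product end, and name the bonds that change.

At the reactant end there are two molecules, and no bond joins them. The azide `COc1ccc([N:2]=[N+:8]=[N-:6])cc1` carries its chain of three nitrogens on a benzene ring: N2 is bonded to the ring, N8 is the middle nitrogen with a positive formal charge, and N6 is the terminal nitrogen with a negative formal charge. A methoxy group stands on the same ring, para to N2. The alkyne `[CH:4]#[C:5]OC` has the triple bond C5-C4: C5 bears a second methoxy group and C4 bears a hydrogen.

As drawn, from left to right, this step is a 1,3-dipolar cycloaddition of an azide to an alkyne.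

The product `COc1ccc(-[n:2]2[n:8][n:6][cH:4][c:5]2OC)cc1` has a five-membered ring of three nitrogens and two carbons. Reading the labels across the arrow, two bonds form: N2-C5, which joins the nitrogen bearing the benzene ring to the carbon bearing the methoxy group, and N6-C4, which joins the terminal nitrogen to the carbon bearing the hydrogen. N2-N8, N8-N6 and C5-C4 all end up as bonds of the new ring.

The drawing leaves the path itself open, and the calculation supplies it. The bond orders are of Wiberg's kind, in the IAO basis and the charges are IAO charges. For the energies, here the level is B3LYP-D3(BJ)/def2-SVP in the gas phase, energies are told in electronic energy and a barrier is measured from the complex of the two partners, save where something else is named.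

The pairs to look at are N2 with C5 and N6 with C4. In the calculation, 25% of the way along the stretch of the path in which the bonds change, the electronic energy at B3LYP-D3(BJ)/def2-SVP in the gas phase lies 19.5 kcal/mol above the complex of the two partners; N2-C5 measures 2.21 Å (bond order 0.21), N6-C4 measures 2.27 Å (0.23).

Where does the transition state lie? 29% of the stretch of the path in which the bonds change lies before the transition state. And how far have the two forming bonds come there? Early or late is judged here by the bond orders: on average the two forming bonds have come 21% of their way at the transition state (early under 40%, late over 60%), which makes it early; the place on the way, in per cent of the stretch, is a second measure.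

How high is the barrier? Reaching the transition state takes a 19.6 kcal/mol barrier above the complex of the two partners, in electronic energy at B3LYP-D3(BJ)/def2-SVP in the gas phase. Beside it stands a 23.7 kcal/mol barrier above the complex of the two partners, in electronic energy at ωB97M-V/def2-TZVP//B3LYP-D3(BJ)/def2-SVP in the gas phase.

Do N2-C5 and N6-C4 change together or one after the other? Along the path N6-C4 and N2-C5 change together. In numbers, N2-C5 is half changed at 56% of the stretch of the path in which the bonds change, and N6-C4 is half changed at 53% of that stretch. The path has a single stage.

Past the transition state, the atoms to read are again N2, C5, N6 and C4. 97% of the way along the stretch of the path in which the bonds change, the electronic energy at B3LYP-D3(BJ)/def2-SVP in the gas phase lies 54.1 kcal/mol below the complex of the two partners; N2-C5 measures 1.48 Å (bond order 1.10), N6-C4 measures 1.41 Å (1.25).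

At 97% of that stretch the path is not yet at its end: the energy there lies 16.4 kcal/mol above the minimum at the product end of the path. The calculation gives a reaction energy of -70.5 kcal/mol between the minima at the two ends of the path, in electronic energy at B3LYP-D3(BJ)/def2-SVP in the gas phase.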